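How much of the new carbon-carbon bond exists at the top of the path for this step? The step is drawn as `COC/[CH:3]=[CH:6]\[CH:7]=[CH:5]/[CH:2]=[C:4]=O>>COC[C@H:3]1[CH:6]=[CH:7][CH:5]=[CH:2][C:4]1=O`. As drawn, from left to right, this step is a six-electron ring closure of a dienylketene to a cyclohexa-2,4-dienone.

Along the chain, the carbon atoms run C3, C6, C7, C5, C2, C4. C3 and C6 share a double bond, C7 and C5 share a second one, and C2 is doubly bonded to C4, which is in turn doubly bonded to oxygen. A methoxymethyl group sits on C3 at one end of the chain, and C4 stands at the other end. The two ends have to meet: C4-C3 forms, and the product has a ring of six atoms, with the carbonyl group at C4 and the methoxymethyl group on C3. The other ring bonds change as well. C6-C3, C5-C7 and C4-C2 each drop to a single bond, while C7-C6 and C2-C5 each rise to a double bond.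

Do these changes occur in a single stage or in several? Where on the path does the saddle point lie? The path runs in one stage. The saddle point is early.

How close are the two chain ends at that point? The optimised saddle point has a C4-C3 distance of 2.22 Å at the transition state, set against a C4-C3 distance of 1.54 Å at the product end of the path. How far has each bond come? By bond order is meant the Wiberg bond order in the IAO basis, by charge the IAO charge, at B3LYP-D3(BJ)/def2-SVP. In these terms, the new bond appears as C4-C3 with a bond order of 0.28 at the transition state. C4-C3 has made 29% of its change in bond order. The three bonds that end as single bonds appear as C4-C2 with a bond order of 1.47, C5-C7 with a bond order of 1.56 and C6-C3 with a bond order of 1.53. The two bonds that end as double bonds appear as C2-C5 with a bond order of 1.27 and C7-C6 with a bond order of 1.25.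

Do the two ends of the new bond carry charges of opposite sign as they approach? The ketene end has 0.44 e on C4 at the reactant end of the path, then 0.39 e on C4 at the transition state. The other end has -0.15 e on C3 at the reactant end of the path, then -0.20 e on C3 at the transition state.

How high is the saddle point, and where does the step end? For the energies, the level is ωB97M-V/def2-TZVP//B3LYP-D3(BJ)/def2-SVP in the gas phase and the energies are given in electronic energy, unless something else is named; a barrier is counted from the minimum at the reactant end of the path. The climb comes out as a 14.6 kcal/mol barrier in electronic energy above the minimum at the reactant end of the path at ωB97M-V/def2-TZVP//B3LYP-D3(BJ)/def2-SVP in the gas phase. The step ends with a -28.9 kcal/mol reaction energy in electronic energy between the minima at the two ends of the path at ωB97M-V/def2-TZVP//B3LYP-D3(BJ)/def2-SVP in the gas phase.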